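I start from the drawings. The carbonyl partner is `N[CH:1]=[O:2]` in both reactions. Its carbon is C1 and its oxygen is O2, and an amino group sits on C1. The alkene partner is `O/[CH:6]=[CH:3]/O` in the hydroxy member and `N/[CH:3]=[CH:6]/O` in the amino member. C6 carries a hydroxy group in both. The one change is the group on C3. That atom is itself a reacting atom. Two bonds form, C1-C6 and O2-C3, and the product `N[C@@H]1O[C@@H](O)[C@@H]1O` holds a ring of four atoms, an oxetane.

What would the group on C3 do? The forecaster pictured an uneven closure in which C6 would reach C1 while C3 would build up positive character. It reasoned that the barrier should depend on how well the group on C3 could carry that positive character. The forecaster argued that nitrogen should give up its lone pair more readily than oxygen. It thought that the amino group would also polarize the alkene toward C6. The forecaster expected the amino member to have the lower barrier, with a clear gap.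

My convention for energies: barriers are counted from the complex of the two partners; unless something else is named they are given in electronic energy, in the gas phase, at ωB97M-V/def2-TZVP//B3LYP-D3(BJ)/def2-SVP. On the order of the two members, the blind forecast that the amino member would have the lower barrier holds: the barrier in electronic energy above the complex of the two partners at ωB97M-V/def2-TZVP//B3LYP-D3(BJ)/def2-SVP in the gas phase for the hydroxy member, 59.7 kcal/mol, is higher than that for the amino member, 53.4 kcal/mol. As for the size of the gap, the blind forecast of 5.0 kcal/mol for the gap by which the amino member would lie below the other, both barriers taken in electronic energy above the complex of the two partners at ωB97M-V/def2-TZVP//B3LYP-D3(BJ)/def2-SVP in the gas phase, came out 1.3 kcal/mol too small, which counts as a hit. I write the difference down once: the barrier in electronic energy above the complex of the two partners at ωB97M-V/def2-TZVP//B3LYP-D3(BJ)/def2-SVP in the gas phase of the hydroxy member lies 6.3 kcal/mol above that of the amino member.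

Now the transition states, each a ring of four reacting atoms. A word on terms: by bond order is meant the Wiberg bond order in the IAO basis, at B3LYP-D3(BJ)/def2-SVP. The changed group stands on C3. I ask about O2-C3 at once. In length, O2-C3 at the transition state of the hydroxy member, 2.00 Å, is shorter than that bond at the transition state of the amino member, 2.16 Å. In progress, the share of its change in bond order that O2-C3 has made at the transition state of the hydroxy member, 31%, is larger than that at the transition state of the amino member, 22%. Then I turn to C1-C6. The optimised structures say that C1-C6 at the transition state of the amino member, 1.84 Å, is shorter than that bond at the transition state of the hydroxy member, 1.99 Å. By bond order, the share of its change in bond order that C1-C6 has made at the transition state of the hydroxy member, 45%, is smaller than that at the transition state of the amino member, 59%. Within the amino member, at the transition state of the amino member, O2-C3 is less advanced than C1-C6. On position along the path, the transition state of the hydroxy member is early, and the transition state of the amino member is central. I also check where each step ends: the reaction energy in electronic energy between the minima at the two ends of the path at ωB97M-V/def2-TZVP//B3LYP-D3(BJ)/def2-SVP in the gas phase for the hydroxy member, 4.8 kcal/mol, is lower than that for the amino member, 7.7 kcal/mol. And the O2-C3 distance beside the barrier in this pair? In this pair the lower barrier in electronic energy above the complex of the two partners at ωB97M-V/def2-TZVP//B3LYP-D3(BJ)/def2-SVP in the gas phase goes with the longer O2-C3 distance at the transition state.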